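In `C[C:6](=[CH2:4])[C:8](C)=[C:1](O)O>>C[C:6]1=[C:8](C)[C:1](O)(O)[CH2:4]1` the bonds at stake are C1-C4, which has to be made, and C1-C8, C8-C6 and C6-C4, each of which has to change its order. The steps of one class all share one pattern of changing bonds between the same elements; in this step a carbon-carbon bond forms, a carbon-carbon single bond becomes a double bond and two carbon-carbon double bonds become single bonds; the members are steps that start from one molecule, taken from a public data set and computed anew. Membership goes by the changing bonds and by which of them share an atom, not by what else the molecule bears; the largest member has 10 non-hydrogen atoms. The reactant is an open-chain conjugated diene whose four chain carbons run C4, C6, C8, C1. C4 is a methylene end, doubly bonded to C6. C6 bears a methyl group and is joined by a single bond to C8, which bears a methyl group of its own. C8 is doubly bonded to C1, and C1 carries two hydroxyl groups and no hydrogen. The two ends of the chain, C1 and C4, are the atoms that meet: the new bond C1-C4 forms between them. C1-C8 drops to a single bond, C6-C4 drops to a single bond, and C8-C6 rises to a double bond. The product is a cyclobutene, its four-membered ring closed by the new bond. In that ring C1 is a saturated carbon with its two hydroxyl groups, C4 is a methylene group, and C6 and C8 are the two methyl-bearing carbons of the ring's double bond. Electronic energies in the gas phase, barriers from the minimum at the reactant end of the path; both levels on geometries from B3LYP-D3(BJ)/def2-SVP. +0.4 kcal/mol: by so much this step's barrier moves from B3LYP-D3(BJ)/def2-SVP, 42.8 kcal/mol, to ωB97M-V/def2-TZVP, 43.2 kcal/mol. Among the 388 steps of its class computed alike the median move is +1.2 kcal/mol; between -0.1 kcal/mol and +2.5 kcal/mol lie eight of ten: this step lies inside that span. A median move of +1.2 kcal/mol is less than the scatter around it: the allowance counts for more than the median; take the barrier at B3LYP-D3(BJ)/def2-SVP of a next step computed alike and add the median of its class; the barrier at ωB97M-V/def2-TZVP should lie within 1.3 kcal/mol of that: in the class itself that held for eight of ten or more of the steps. If nothing is added, this step's barrier at B3LYP-D3(BJ)/def2-SVP is 0.4 kcal/mol off the one at ωB97M-V/def2-TZVP; with the median added the sum reads 44.0 kcal/mol and misses by 0.8 kcal/mol: within the allowance; on this step the median added makes the miss larger, not smaller. The 388 steps counted include this step.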